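`C/C(OC(C)C)=[C:6]1\[CH2:8][C:2](=O)[O:9]1>>CC(OC(C)C)=[C:6]=[CH2:8].O=[C:2]=[O:9]`

`C/C(c1ccncc1)=[C:6]1\[CH2:8][C:2](=O)[O:9]1>>CC(c1ccncc1)=[C:6]=[CH2:8].O=[C:2]=[O:9]`

Read from left to right, both reactions drawn here are of one class: each is a loss of carbon dioxide from a 4-alkylidene beta-lactone to an allene.

A single group separates the two starting structures: the isopropoxy member has an isopropoxy group, bound through its oxygen, where the 4-pyridyl member has a pyridine ring, bound through the ring carbon opposite the ring nitrogen. Each reactant is a four-membered lactone ring with an exocyclic carbon-carbon double bond. In both members the ring consists of C6, the methylene carbon C8, the carbonyl carbon C2 and the ring oxygen O9, and C6 carries the exocyclic double bond. The unlabelled carbon at the far end of that double bond bears a methyl group and the varied group. This carbon is bonded to C6: the varied group stands next to a reacting atom, on a carbon that neither gains nor loses a bond. In both reactions C8-C2 and O9-C6 break, and no bond forms between atoms that were unbonded. C8-C6 rises to a double bond, and C2-O9 rises to a double bond. The products are carbon dioxide, built from C2, O9 and the carbonyl oxygen, and an allene with C6 as its central atom and C8 as its methylene end.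

Two barriers that lie 1.0 kcal/mol or less apart count as too close to call; no structure is optimised anew for the other kind of energy: geometries and harmonic frequencies are those of B3LYP-D3(BJ)/def2-SVP; all barriers here come from one level, B3LYP-D3(BJ)/def2-SVP, in the gas phase; for either member a barrier is the height above the reactant at its lowest located minimum; for the free energies every molecule counts as an ideal gas at 1 atm and 298.15 K. In electronic energy the barrier is 47.0 kcal/mol for the isopropoxy member and 49.7 kcal/mol for the 4-pyridyl member; between the two lies a gap of 2.7 kcal/mol, the isopropoxy member being the lower. In free energy the calculation gives 43.1 kcal/mol for the isopropoxy member and 45.5 kcal/mol for the 4-pyridyl member: the isopropoxy member has the lower barrier, by 2.4 kcal/mol. From electronic energy to free energy the isopropoxy member's barrier moves by -3.9 kcal/mol and the 4-pyridyl member's by -4.2 kcal/mol; the gap between the two, counted as the 4-pyridyl member's barrier less the isopropoxy member's, changes from +2.7 kcal/mol to +2.4 kcal/mol, by 0.3 kcal/mol. Among 59 counted pairs that 50 reactions of the class form, the median size of a barrier's move is 4.0 kcal/mol, that of a gap's move 0.6 kcal/mol; 0.8 kcal/mol or less is the move of eight gaps in ten; 42 of the pairs have a gap that is called in electronic energy: in free energy the order is kept in 38 of these, turned round in none and too close to call in 4; the count takes in this pair too. Turning to a further pair of the class, what the gap is in electronic energy serves as the estimate in free energy, and eight of ten stay within 0.8 kcal/mol of that; against a gap's 0.6 kcal/mol, a barrier's own median move is 4.0 kcal/mol: twice as much or more; what is counted is what the change of the kind of energy does to a pair's gap, not the error of the harmonic treatment. With 0.3 kcal/mol, the move of this pair's gap lies within the allowance of 0.8 kcal/mol; and the order stands: the lower barrier is the isopropoxy member's in electronic energy and in free energy.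

How often such an estimate holds was counted on some computed cases of the class; for further cases it may hold less often.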